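What is the barrier of the step `C[C:6](=[O:4])[N:8](C)[SiH2:9]c1cc(F)cc(F)c1>>C/[C:6]([O:4][SiH2:9]c1cc(F)cc(F)c1)=[N:8]\C`, and how does its value depend on the kind of energy quoted for one and the same saddle point?

Si9-O4 forms and Si9-N8 breaks. N8-C6 rises to a double bond, and C6-O4 drops to a single bond. In the reactant, Si9 is bonded to nitrogen N8 and carries two hydrogens and an aryl ring with two fluorine atoms. N8 also bears a methyl group, and C6 bears another. In the product, Si9 is bonded to O4, and its hydrogens and ring stay with it. The silyl group thus travels between N8 and O4, two atoms joined through C6. As drawn, from left to right, this step is a 1,3-shift of a silyl group from nitrogen to oxygen.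

How high is the saddle point that links the two structures? What happens to that height on passing from one kind of energy to the next? What energy separates the two ends of the path?

For the answer, the level is ωB97M-V/def2-TZVP//B3LYP-D3(BJ)/def2-SVP in the gas phase, the energies are given in electronic energy and a barrier is counted from the reactant at its lowest located minimum, unless something else is named. The saddle point stands at an 11.2 kcal/mol barrier above the reactant at its lowest located minimum, in electronic energy at ωB97M-V/def2-TZVP//B3LYP-D3(BJ)/def2-SVP in the gas phase. This figure counts electronic energy alone, and each further kind of energy adds terms to it.

With zero-point energy, the calculation reaches a 10.5 kcal/mol barrier above the reactant at its lowest located minimum, in electronic energy with zero-point energy at ωB97M-V/def2-TZVP//B3LYP-D3(BJ)/def2-SVP in the gas phase. At B3LYP-D3(BJ)/def2-SVP in the gas phase, electronic energy with zero-point energy in place of electronic energy moves the barrier, counted from the reactant at its lowest located minimum, by 0.7 kcal/mol: the two values count as about the same.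

The enthalpy of activation is the enthalpy difference between the saddle point and the reactant: the electronic energy difference with zero-point energy and thermal energy added. Here the calculation arrives at a 10.3 kcal/mol barrier above the reactant at its lowest located minimum, in enthalpy at ωB97M-V/def2-TZVP//B3LYP-D3(BJ)/def2-SVP in the gas phase. At B3LYP-D3(BJ)/def2-SVP in the gas phase, enthalpy in place of electronic energy moves the barrier, counted from the reactant at its lowest located minimum, by 0.9 kcal/mol: the two values count as about the same.

Free energy is the next kind, and its harmonic form comes to a 10.2 kcal/mol barrier above the reactant at its lowest located minimum, in free energy (harmonic, 1 atm) at ωB97M-V/def2-TZVP//B3LYP-D3(BJ)/def2-SVP in the gas phase. The harmonic treatment with the molar standard state yields a 10.2 kcal/mol barrier above the reactant at its lowest located minimum, in free energy (harmonic, 1 M) at ωB97M-V/def2-TZVP//B3LYP-D3(BJ)/def2-SVP in the gas phase.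

The treatment of the low modes comes next, and the scheme after Grimme gives a 10.6 kcal/mol barrier above the reactant at its lowest located minimum, in free energy (low modes after Grimme, 1 atm) at ωB97M-V/def2-TZVP//B3LYP-D3(BJ)/def2-SVP in the gas phase. At B3LYP-D3(BJ)/def2-SVP in the gas phase, free energy (low modes after Grimme, 1 atm) in place of electronic energy moves the barrier, counted from the reactant at its lowest located minimum, by 0.6 kcal/mol: the two values count as about the same. Its molar counterpart is a 10.6 kcal/mol barrier above the reactant at its lowest located minimum, in free energy (low modes after Grimme, 1 M) at ωB97M-V/def2-TZVP//B3LYP-D3(BJ)/def2-SVP in the gas phase. At B3LYP-D3(BJ)/def2-SVP in the gas phase, free energy (low modes after Grimme, 1 M) in place of electronic energy moves the barrier, counted from the reactant at its lowest located minimum, by 0.6 kcal/mol: the two values count as about the same.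

Each of these numbers describes the one saddle point between the same two structures. What remains is the end of the path, the structure with Si9 bonded to O4.

The step has a reaction energy that comes to 4.0 kcal/mol between the minima at the two ends of the path, in electronic energy at ωB97M-V/def2-TZVP//B3LYP-D3(BJ)/def2-SVP in the gas phase.

It also has a reaction energy that comes to 5.6 kcal/mol between the minima at the two ends of the path, in electronic energy at B3LYP-D3(BJ)/def2-SVP in the gas phase.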